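Start with what you can read off the drawing, group by group, at the atoms that react: `Cl[C:7]#[N+:5][O-:3].CC(=O)C1=CC(=O)[CH:1]=[CH:6]C1=O>>CC(=O)C1=CC(=O)[C@H:1]2[C:7](Cl)=[N:5][O:3][C@H:6]2C1=O`. As drawn, from left to right, this step is a 1,3-dipolar cycloaddition of a nitrile oxide to an alkene.

On the left stand two molecules. What does C7 carry in the nitrile oxide `[O-:3][N+:5]#[C:7]Cl`? It carries a chlorine atom and a triple bond to N5, and N5 is joined to O3. The formal charges are plus on N5 and minus on O3. The second molecule, `CC(=O)C1=CC(=O)[CH:1]=[CH:6]C1=O`, is a benzoquinone with an acetyl group on its ring. Where is its reacting bond? It is the ring double bond C1-C6, and each of these two carbons bears one hydrogen and has a ring carbonyl group as its neighbour. Those two carbonyl groups differ. The one beside C6 is attached to the ring carbon with the acetyl group, while the one beside C1 is attached to the ring carbon with a hydrogen.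

On the right stands a single molecule, `CC(=O)C1=CC(=O)[C@H:1]2[C:7](Cl)=[N:5][O:3][C@H:6]2C1=O`, with a five-membered ring fused to the six-membered ring of the quinone. Which bonds are new? C7-C1 forms and O3-C6 forms, closing the ring C1, C7, N5, O3, C6. Which are gone? As drawn, none breaks outright. C1-C6 drops to a single bond and is shared by both rings. C7-N5, triple on the left, is drawn double on the right, and N5 and O3 carry no formal charge there. C1 and C6 are both drawn as stereocentres in the product.

By reaction energy is meant the difference between the separate, relaxed molecules of the two sides; all energies are electronic energies in the gas phase; only the level of the energy changes: the geometries are those of B3LYP-D3(BJ)/def2-SVP. At B3LYP/def2-SVP this step's reaction energy is -35.9 kcal/mol; at B3LYP-D3(BJ)/def2-SVP it is -43.1 kcal/mol; that is a shift of -7.2 kcal/mol. In this class, with 1,539 steps counted, shifts run from -8.8 kcal/mol to -5.9 kcal/mol in eight cases of ten, with a median of -7.3 kcal/mol; among those counted, this step lies inside that span. With a further step of this class in hand, the class's rule gives its reaction energy at B3LYP-D3(BJ)/def2-SVP as the one at B3LYP/def2-SVP less 7.3 kcal/mol, usually to within 1.5 kcal/mol, as far as that span reaches from the median; it is the shift's spread that the margin measures: how near either level comes to the true value is another matter. Applied to this step, the rule turns -35.9 kcal/mol into -43.2 kcal/mol (less 7.3 kcal/mol), where B3LYP-D3(BJ)/def2-SVP gives -43.1 kcal/mol, 0.1 kcal/mol away, inside the margin.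

How often such an estimate holds was counted on some computed cases of the class; for further cases it may hold less often.

With the geometries unchanged, a better level, ωB97M-V/def2-TZVP, gives this step a reaction energy of -51.4 kcal/mol.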